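Which groups sit on and next to the reacting atoms can be read from the drawn reaction, `C=[C:8]1[O:1][C:6](=O)N[N:5]1C>>C[N:5]1N[C:6]1=O.C=[C:8]=[O:1]`. The bonds that change in this step: a carbon-nitrogen bond forms, a carbon-nitrogen bond breaks, a carbon-oxygen bond breaks and a carbon-oxygen single bond becomes a double bond; the members of its class, steps that start from one molecule, drawn from two public data sets and recomputed here, share this pattern. For the class it counts which bonds change and which of them share an atom, nothing else in the molecule; no member has more than 10 non-hydrogen atoms. The reactant is a single five-membered ring built from C8, O1, C6, a nitrogen that bears one hydrogen, and N5. C8 carries an exocyclic methylene group through a carbon-carbon double bond, and within the ring it is bonded to both O1 and N5. C6 is a carbonyl carbon with its oxygen outside the ring, and it links O1 to the hydrogen-bearing nitrogen. N5 carries a methyl group and is bonded to that nitrogen, which makes the two nitrogens neighbours in the ring. O1 bears no group and links C8 to C6. In the step, C6-O1 breaks and N5-C8 breaks, N5-C6 forms, and C8-O1 rises to a double bond. At the saddle point N5, C6, O1 and C8 form a ring of four atoms. The step yields two molecules. The diaziridinone `C[N:5]1N[C:6]1=O` has a new three-membered ring, closed by N5-C6, and N5 now bears its methyl group, the second nitrogen and C6. The ketene `C=[C:8]=[O:1]` has C8 doubly bonded to O1 and to its methylene carbon, with O1 as a terminal oxygen. Both barriers count from the minimum at the reactant end of the path, at B3LYP-D3(BJ)/def2-SVP in the gas phase, with geometries and harmonic frequencies of that level; in this class one molecule passes through the saddle point. The zero-point energy is the vibrational energy left at absolute zero; the saddle point's share less the starting point's is added to the electronic barrier. In electronic energy the barrier is 67.1 kcal/mol, with zero-point energy 64.2 kcal/mol: this step's correction comes to -2.9 kcal/mol. In the 123 steps counted for this class the median correction is -1.9 kcal/mol, four in five from -2.9 kcal/mol to -1.2 kcal/mol; this step's correction lies at the lower end of that range. An estimate for a further step of the class: its electronic barrier with 1.9 kcal/mol taken off, give or take 1.0 kcal/mol; at least four counted steps in five bear that out. For this step the median correction gives 65.2 kcal/mol, the computed barrier 64.2 kcal/mol: a gap of 1.0 kcal/mol, inside the margin.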